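I start with the drawn structures. `CO[c:8]1[cH:2][cH:1]o[cH:4]1` is a five-membered ring with one ring oxygen. C1 and C4 are the two ring carbons next to that oxygen. C8 carries the methoxy group and is bonded to C4. C2 links C8 to C1 and bears only a hydrogen. The other molecule is `C[CH:5]=[O:7]`. Its C5 holds a methyl group and a hydrogen, and it is doubly bonded to O7.

Now the product, `CO[C:8]1=[CH:2][C@@H:1]2O[C@H:4]1[C@@H:5](C)[O:7]2`. I go through the bonds one by one. C4-C5 forms. C1-O7 forms. That makes two new bonds between the two molecules. C5-O7 drops to a single bond. Within the old ring, C1-C2 and C4-C8 drop to single bonds, C8-C2 rises to a double bond, and the methoxy group stays on C8. The ring oxygen now bridges C1 and C4 in a bicyclic frame. I commit to that bookkeeping and move on.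

At the saddle point the reacting atoms C1, C2, C8, C4, C5 and O7 form a ring of six atoms, and the approach is exo. The saddle point and the minima on both sides were optimised at B3LYP-D3(BJ)/def2-SVP. Every other level here is a single point on those geometries.

What is open? How high is the barrier at the geometry's own level? By how much does the number differ at each of the other levels? What does the dispersion term do to it?

I need a convention for the energies: unless something else is named, an energy here is an electronic energy at B3LYP-D3(BJ)/def2-SVP in the gas phase, and a barrier is counted from the separated molecules.

Shifts come before the barriers. I begin with the dispersion term, keeping the basis set as it is: at B3LYP-D3(BJ)/def2-SVP, in electronic energy, the D3(BJ) dispersion term lowers the barrier, counted from the separated molecules, by 5.8 kcal/mol. Next I keep the dispersion term and take the other basis set: going from B3LYP-D3(BJ)/def2-SVP to B3LYP-D3(BJ)/def2-TZVP//B3LYP-D3(BJ)/def2-SVP, in electronic energy in the gas phase, raises the barrier, counted from the separated molecules, by 2.9 kcal/mol. Then the remaining level, as the calculation has it: going from B3LYP-D3(BJ)/def2-SVP to ωB97X-D/6-311+G(d,p)//B3LYP-D3(BJ)/def2-SVP, in electronic energy in the gas phase, raises the barrier, counted from the separated molecules, by 2.4 kcal/mol.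

Now the barriers themselves, in that order of levels. For the geometry's own level the calculation finds a barrier of 19.4 kcal/mol in electronic energy above the separated molecules at B3LYP-D3(BJ)/def2-SVP in the gas phase. With the dispersion term left out, the single points give a barrier of 25.2 kcal/mol in electronic energy above the separated molecules at B3LYP/def2-SVP//B3LYP-D3(BJ)/def2-SVP in the gas phase. With the other basis set I get a barrier of 22.3 kcal/mol in electronic energy above the separated molecules at B3LYP-D3(BJ)/def2-TZVP//B3LYP-D3(BJ)/def2-SVP in the gas phase. The remaining level has a barrier of 21.8 kcal/mol in electronic energy above the separated molecules at ωB97X-D/6-311+G(d,p)//B3LYP-D3(BJ)/def2-SVP in the gas phase.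

How do the two sides of the step compare in energy? The same order again. The computed value at the geometry's own level is a reaction energy in electronic energy between the separate, relaxed molecules of the two sides at B3LYP-D3(BJ)/def2-SVP in the gas phase that comes to 0.4 kcal/mol. Next stands a reaction energy in electronic energy between the separate, relaxed molecules of the two sides at B3LYP/def2-SVP//B3LYP-D3(BJ)/def2-SVP in the gas phase that comes to 6.0 kcal/mol. Then comes a reaction energy in electronic energy between the separate, relaxed molecules of the two sides at B3LYP-D3(BJ)/def2-TZVP//B3LYP-D3(BJ)/def2-SVP in the gas phase that comes to 4.5 kcal/mol. The list ends with a reaction energy in electronic energy between the separate, relaxed molecules of the two sides at ωB97X-D/6-311+G(d,p)//B3LYP-D3(BJ)/def2-SVP in the gas phase that comes to -1.6 kcal/mol.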